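How high is the barrier of this step, and what does that one number actually mean?

Begin with the bonds that have to change, in the step as drawn: `O=S(=O)(N1c2c(cccc2)CO[C@@H](n2c3[c:2](ncnc3nc2)[Cl:3])C1)c1ccc([N+]([O-])=O)cc1.C[NH:9]C>>c1ccc2c(N(S(=O)(c3ccc([N+](=O)[O-])cc3)=O)C[C@@H](OC2)n2c3[c:2]([NH+:9](C)C)ncnc3nc2)c1.[Cl-:3]`. C2-N9 forms and C2-Cl3 breaks. The substrate holds a six-membered ring with two ring nitrogens, fused to a five-membered ring. C2 is a carbon of that six-membered ring and bears Cl3. N9 is the nitrogen of the dimethylamine and carries one hydrogen. In the product N9 bears two methyl groups, one hydrogen and a formal positive charge, and Cl3 stands apart as chloride.

As drawn, the step is an attack by a neutral amine on a chlorine-bearing heteroaryl carbon.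

Now put your question in parts. How high does the saddle point stand? In which kind of energy? Counted from where?

Take this as our convention: counting starts at the separated molecules, with gas-phase electronic energy, unless noted. Behind the structures and energies stands the neural network potential OrbMol v2.

On that convention this step has a barrier of 9.9 kcal/mol, in electronic energy, above the separate molecules. The path was followed from one starting conformer.

Now change the kind of energy. For this saddle point, in free energy (298 K, 1 atm, low modes treated after Grimme), the barrier counted from the separate molecules stands 14.8 kcal/mol higher than in electronic energy. The step then shows a barrier of 24.7 kcal/mol, in free energy, above the separated molecules. The treatment of low modes after Grimme gives each vibration an entropy between that of a harmonic oscillator and that of a free rotor, closer to the rotor the softer the vibration, while zero-point energy and enthalpy stay harmonic.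

Where does the count begin? A step of two partners offers two zeros: the two molecules apart, or the two bound in one minimum. From the complex of the two partners the electronic barrier is 9.1 kcal/mol higher than from the separated molecules. The same saddle point also carries a barrier of 19.0 kcal/mol, in electronic energy, above the partners' complex. Its free-energy counterpart is a barrier of 20.8 kcal/mol, in free energy, above the complex of the two partners.

This step has a -15.6 kcal/mol reaction energy, in electronic energy, from start to end of the path, where the products stay together as an ion pair (counted from the reactants' complex, not from the isolated molecules). The potential approximates ωB97M-V in def2-TZVPD. To match DFT on steps of this kind, the energy of the saddle point was lowered by three tenths of a kcal/mol.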